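The reactant `O=[N+]([O-])c1cccc(/[CH:2]=[CH:9]/[O:3][CH2:6][C:1]#[CH:5])c1` is a propargyl enol ether. A benzene ring with a nitro group in the meta position stands on C2, one end of the C2-C9 double bond, which is drawn E. C9 carries one hydrogen and the ether oxygen O3. On its other side O3 is bonded to the methylene carbon C6, and C6 is bonded to C1, one end of the C1-C5 triple bond, whose other end, C5, carries one hydrogen. The product `O=[N+]([O-])c1cccc([C@H:2]([CH:5]=[C:1]=[CH2:6])[CH:9]=[O:3])c1` is an aldehyde with an allene on its alpha carbon. The step drawn here, read from left to right, is a propargyl Claisen-type [3,3]-sigmatropic rearrangement to an allene. The new bond on the product side is C2-C5, which joins the alkene carbon bearing the aryl ring to the alkyne end bearing hydrogen. O3-C6 is gone, and O3 is bonded to C9 alone. C9-O3 rises to a double bond and C2-C9 drops to a single bond; C9 is the aldehyde carbon, with its one hydrogen. C6-C1 rises to a double bond, and C1-C5, a triple bond in the reactant, is a double bond in the product. C1 is the central carbon of the allene, C6 is its methylene end, and C5 is its other end, with one hydrogen. C2 is a stereocentre in the product as drawn, bearing hydrogen, the aryl ring, C9 and C5. The atoms C2, C9, O3, C6, C1 and C5 form a ring of six atoms at the transition state. Electronic energies in the gas phase are used throughout; the geometries come from B3LYP-D3(BJ)/def2-SVP and stay the same at both levels; reaction energies are differences between the reactant and the product, each at its lowest located minimum. At M06-2X/def2-TZVP this step's reaction energy is -15.5 kcal/mol; at ωB97M-V/def2-TZVP it is -19.3 kcal/mol, a shift of -3.8 kcal/mol. Over 197 counted steps of this class, the median shift is -3.1 kcal/mol and eight of ten fall between -3.8 kcal/mol and -2.7 kcal/mol; among those counted, this step lies at the lower end of that span. For a further step of this class, take 3.1 kcal/mol off the value at M06-2X/def2-TZVP, and the result estimates its reaction energy at ωB97M-V/def2-TZVP, allowing 0.7 kcal/mol (how far the span above reaches from its median); what the margin covers is the shift's spread among the counted steps, not the error of either level. Worked on this step, -15.5 kcal/mol less 3.1 kcal/mol makes -18.6 kcal/mol; the calculation at ωB97M-V/def2-TZVP has -19.3 kcal/mol, a gap of 0.7 kcal/mol, inside the margin.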